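Which bonds have to be made and broken, by atom label, in `C[c:2]1[n:7][cH:10][cH:1][n:11][n:6]1.CN(C)C(=O)[CH:5]=[CH2:3]>>CN(C)C(=O)[C@@H:5]1[C@:2]2(C)[N:7]=[CH:10][C@@H:1]([N:11]=[N:6]2)[CH2:3]1`? The step drawn here, read from left to right, is a Diels-Alder reaction of an azine with an alkene. Two bonds form, C2-C5 and C1-C3, and no pair of bonded atoms comes apart outright. The azine `C[c:2]1[n:7][cH:10][cH:1][n:11][n:6]1` is a six-membered ring of three nitrogens and three carbons. Its atoms run C2, N7, C10, C1, N11, N6, with N6 bonded back to C2. C2 carries a methyl group, and C10 and C1 carry one hydrogen each. The alkene `[CH2:3]=[CH:5]C(=O)N(C)C` has its double bond between C5 and C3. C5 bears the dimethylamide group and one hydrogen, while C3 is a methylene end. The product `CN(C)C(=O)[C@H:5]1[CH2:3][C@H:1]2[CH:10]=[N:7][C@:2]1(C)[N:6]=[N:11]2` is a bicycle with C2 and C1 as bridgeheads, joined by three bridges: N7 and C10, N6 and N11, C5 and C3. C5-C3, C2-N6, C2-N7, N11-C1 and C10-C1 each drop to a single bond. N6-N11 and N7-C10 each rise to a double bond. On the product side, C2 has four neighbours: the methyl carbon, N6, N7 and C5. C1 has N11, C10, C3 and its hydrogen. The geometries come from B3LYP-D3(BJ)/def2-SVP and stay the same at both levels; the energies are electronic, in the gas phase; by reaction energy is meant the difference between the separate, relaxed molecules of the two sides. The reaction energy of this step is -3.3 kcal/mol at B3LYP/def2-SVP, -14.5 kcal/mol at B3LYP-D3(BJ)/def2-SVP, a shift of -11.2 kcal/mol. Within the class, over 586 counted steps, the shift has a median of -10.4 kcal/mol, eight of ten from -12.3 kcal/mol to -8.6 kcal/mol; this step, one of those counted, lies inside that span. With a further step of this class in hand, the class's rule gives its reaction energy at B3LYP-D3(BJ)/def2-SVP as the one at B3LYP/def2-SVP less 10.4 kcal/mol; the margin is 1.9 kcal/mol, as far as that span reaches from the median; that margin is on the change of level alone. Worked on this step, -3.3 kcal/mol less 10.4 kcal/mol makes -13.7 kcal/mol; the calculation at B3LYP-D3(BJ)/def2-SVP has -14.5 kcal/mol; 0.8 kcal/mol apart, inside the margin.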